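`CO[C:5](/[CH:8]=[CH:6]/COC[CH:1]=[CH2:2])=[CH2:7]`

C5 carries the methoxy group. It is joined by a double bond to the methylene end C7 and by a single bond to C8, and C8 is double-bonded to C6. C6 carries a chain of a methylene, an ether oxygen and a second methylene. That chain ends at C1, which is double-bonded to the terminal carbon C2.

The step as drawn is `CO[C:5](/[CH:8]=[CH:6]/COC[CH:1]=[CH2:2])=[CH2:7]>>CO[C:5]1=[CH:8][C@@H:6]2COC[C@H:1]2[CH2:2][CH2:7]1`. C6-C1 and C7-C2 are the two new bonds. C8-C5 rises to a double bond, while C6-C8, C5-C7 and C1-C2 each drop to a single bond. The product has a five-membered ring holding the ether oxygen, fused to a six-membered ring with the methoxy group on its double bond.

As drawn, from left to right, this step is an intramolecular Diels-Alder reaction.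

What would one look for from these structures alone? One would expect both new bonds to form in a single stage, with no intermediate on the way. The forecaster reasoned that the tether should hold C6 and C1 close in the reactant. It concluded that C6-C1 should change before C7-C2. The forecaster argued that the methoxy group would ease the climb and that the plain alkene at C1-C2 would not. The transition state should be central, with both new bonds partly formed.

Energies and bond orders enter from here on. Unless the sentence names something else, read every energy as electronic energy at B3LYP-D3(BJ)/def2-SVP in the gas phase and every barrier as measured from the minimum at the reactant end of the path. The bond orders are of Wiberg's kind, in the IAO basis and the charges are IAO charges.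

In how many stages does the path run? The blind forecast that the path would run in one stage holds: the path runs in one stage.

Where does the transition state lie? The transition state lies at 48% of the stretch of the path in which the bonds change.

What do C6-C1 and C7-C2 measure there? 48% of the way along the stretch of the path in which the bonds change, the electronic energy at B3LYP-D3(BJ)/def2-SVP in the gas phase lies 21.0 kcal/mol above the minimum at the reactant end of the path; C6-C1 measures 2.16 Å (bond order 0.36), C7-C2 measures 2.29 Å (0.38). C7-C2 and C6-C1 are about equally far along at the transition state.

How far along the way is that saddle point? The blind forecast that the transition state would be central does not hold: early or late is judged here by the bond orders: on average the two forming bonds have come 37% of their way at the transition state (early under 40%, late over 60%), which makes it early; the place on the way, in per cent of the stretch, is a second measure.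

Do the two new bonds change together or one after the other? The blind forecast that C6-C1 would change before C7-C2 along the path stays open: the calculation does not settle it. C6-C1 has made half of its change by 56% of the stretch of the path in which the bonds change. C7-C2 has made half of its change by 55% of that stretch.

How high is the climb? The calculation gives a barrier of 26.2 kcal/mol at ωB97M-V/def2-TZVP//B3LYP-D3(BJ)/def2-SVP in the gas phase, in electronic energy, above the minimum at the reactant end of the path. Beside it stands a barrier of 21.0 kcal/mol at B3LYP-D3(BJ)/def2-SVP in the gas phase, in electronic energy, above the minimum at the reactant end of the path. The blind forecast of 25.0 kcal/mol for the barrier in electronic energy above the minimum at the reactant end of the path at B3LYP-D3(BJ)/def2-SVP in the gas phase came out 4.0 kcal/mol too high.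

What do C6-C1 and C7-C2 look like near the close of the stretch? 99% of the way along the stretch of the path in which the bonds change, the electronic energy at B3LYP-D3(BJ)/def2-SVP in the gas phase lies 19.5 kcal/mol below the minimum at the reactant end of the path; C6-C1 measures 1.62 Å (bond order 0.92), C7-C2 measures 1.70 Å (0.95). From the point at 99% of that stretch the energy has 14.7 kcal/mol yet to fall to the minimum at the product end of the path. The step has a reaction energy of -34.2 kcal/mol at B3LYP-D3(BJ)/def2-SVP in the gas phase, in electronic energy, between the minima at the two ends of the path.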